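`C[n:4]1[n:6][n:8][c:3](-c2ccc(-c3ccc(C(F)(F)F)cc3)o2)[n:1]1`

Two bonds have to break, C3-N8 and N4-N6, in the reaction `C[n:4]1[n:6][n:8][c:3](-c2ccc(-c3ccc(C(F)(F)F)cc3)o2)[n:1]1>>C[N-:4][N+:1]#[C:3]c1ccc(-c2ccc(C(F)(F)F)cc2)o1.[N:6]#[N:8]`. As drawn, from left to right, this step is a loss of dinitrogen from a 2-substituted tetrazole to a nitrile imine. The tetrazole on the left is a five-membered ring of four nitrogen atoms and one carbon atom. N4 bears the methyl group and is bonded to N6 and N1 in the ring. C3 is the ring carbon, bonded to N8 and N1, and its substituent is a furan ring, attached through a furan carbon next to the furan oxygen. The other carbon next to that oxygen bears a phenyl ring, and a trifluoromethyl group stands para to the furan on that phenyl ring. N6 and N8 are adjacent ring atoms, and each of them is one end of a breaking bond. They make up the smaller product, dinitrogen, a neutral molecule of two atoms in which N6-N8 is a triple bond. The larger product is an open chain with the atoms in the sequence C3, N1, N4. In it, C3-N1 is drawn as a triple bond, and N1 is joined to N4 by a single bond. N1 carries a formal positive charge and N4 a formal negative charge, which leaves this product neutral overall. N4 has the methyl carbon as its second neighbour, and C3 has the furan carbon as its second neighbour. Neither product holds a bond between two atoms that are apart in the tetrazole. The two levels differ in how the energy is computed, not in the structures: the geometries are those of B3LYP-D3(BJ)/def2-SVP; the energies are electronic, in the gas phase; by reaction energy is meant the difference between the separate, relaxed molecules of the two sides. From M06-2X/def2-TZVP to ωB97M-V/def2-TZVP this step's reaction energy goes from 22.3 kcal/mol to 25.4 kcal/mol: the reaction energy shifts by +3.1 kcal/mol. Within the class, over 274 counted steps, the median shift is +3.6 kcal/mol, with eight of ten between +3.0 kcal/mol and +5.4 kcal/mol; this step, one of those counted, lies inside that span. On a further step of the class, add 3.6 kcal/mol to the value at M06-2X/def2-TZVP, and the result estimates that step's reaction energy at ωB97M-V/def2-TZVP, with a margin of 1.8 kcal/mol, that span's farthest reach from its median; the margin tells how well the one level can stand in for the other in this class, not how accurate either is. On this step: 22.3 kcal/mol plus 3.6 kcal/mol gives 25.9 kcal/mol, where ωB97M-V/def2-TZVP gives 25.4 kcal/mol; the difference, 0.5 kcal/mol, is inside the margin.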